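Student: How high is the barrier of this step, and how far does that number differ from one level of theory to the next?

Tutor: Begin with the drawing: `CC(=O)/[CH:7]=[N+:5](/C)[O-:6].C/[N:4]=[CH:8]/CC(F)(F)F>>CC(=O)[C@@H:7]1[N:5](C)[O:6][C@@H:8](CC(F)(F)F)[N:4]1C`. In the left-hand molecule, C7 carries a carbonyl group that bears a methyl group, and C7 is double-bonded to N5. N5 carries a methyl group and O6, with a formal positive charge on N5 and a formal negative charge on O6. In the right-hand molecule, N4 carries a methyl group and is double-bonded to C8, and C8 carries a methylene group that bears a trifluoromethyl group.

The step drawn here, read from left to right, is a 1,3-dipolar cycloaddition of a nitrone to an imine.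

Two bonds form, C7-N4 and O6-C8, and they close a ring of five atoms: C7, N5, O6, C8 and N4. C7-N5 drops to a single bond, and N4-C8 drops to a single bond.

The saddle point and the minima on both sides were optimised at B3LYP-D3(BJ)/def2-SVP. At that saddle point the reacting atoms form a ring of five atoms, and its shape is exo, with the carbonyl group on C7 turned s-trans to the reacting C7-N5 double bond. How high does it stand above the two molecules? Where does the product lie relative to them? And what do other levels give on those same geometries?

Unless something else is named, barriers are counted from the separated molecules and given in electronic energy, in the gas phase, at B3LYP-D3(BJ)/def2-SVP. The calculation finds a 15.0 kcal/mol barrier above the separated molecules, in electronic energy at B3LYP-D3(BJ)/def2-SVP in the gas phase. For the two sides of the step, it has a reaction energy of -18.1 kcal/mol between the separate, relaxed molecules of the two sides, in electronic energy at B3LYP-D3(BJ)/def2-SVP in the gas phase.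

Now take the other levels in turn, each of them a single point on those geometries.

The next level yields a 15.1 kcal/mol barrier above the separated molecules, in electronic energy at B3LYP-D3(BJ)/6-31G(d)//B3LYP-D3(BJ)/def2-SVP in the gas phase. Beside it stands a reaction energy of -18.0 kcal/mol between the separate, relaxed molecules of the two sides, in electronic energy at B3LYP-D3(BJ)/6-31G(d)//B3LYP-D3(BJ)/def2-SVP in the gas phase. With B3LYP-D3(BJ)/def2-SVP as the reference, B3LYP-D3(BJ)/6-31G(d)//B3LYP-D3(BJ)/def2-SVP moves the barrier, counted from the separated molecules, by no more than 0.1 kcal/mol, in electronic energy in the gas phase: the two values count as about the same.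

Then comes a 21.0 kcal/mol barrier above the separated molecules, in electronic energy at B3LYP-D3(BJ)/def2-TZVP//B3LYP-D3(BJ)/def2-SVP in the gas phase. The two sides of the step are separated by a reaction energy of -9.4 kcal/mol between the separate, relaxed molecules of the two sides, in electronic energy at B3LYP-D3(BJ)/def2-TZVP//B3LYP-D3(BJ)/def2-SVP in the gas phase. With B3LYP-D3(BJ)/def2-SVP as the reference, B3LYP-D3(BJ)/def2-TZVP//B3LYP-D3(BJ)/def2-SVP gives a barrier, counted from the separated molecules, that is 6.0 kcal/mol higher, in electronic energy in the gas phase.

Turn now to a different name among the levels, which gives a 14.5 kcal/mol barrier above the separated molecules, in electronic energy at M06-2X/6-31G(d)//B3LYP-D3(BJ)/def2-SVP in the gas phase. With it goes a reaction energy of -28.4 kcal/mol between the separate, relaxed molecules of the two sides, in electronic energy at M06-2X/6-31G(d)//B3LYP-D3(BJ)/def2-SVP in the gas phase. With B3LYP-D3(BJ)/def2-SVP as the reference, M06-2X/6-31G(d)//B3LYP-D3(BJ)/def2-SVP moves the barrier, counted from the separated molecules, by no more than 0.5 kcal/mol, in electronic energy in the gas phase: the two values count as about the same.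

Its partner level has a 19.3 kcal/mol barrier above the separated molecules, in electronic energy at M06-2X/def2-TZVP//B3LYP-D3(BJ)/def2-SVP in the gas phase. For the product side, the computed value is a reaction energy of -21.5 kcal/mol between the separate, relaxed molecules of the two sides, in electronic energy at M06-2X/def2-TZVP//B3LYP-D3(BJ)/def2-SVP in the gas phase. With B3LYP-D3(BJ)/def2-SVP as the reference, M06-2X/def2-TZVP//B3LYP-D3(BJ)/def2-SVP gives a barrier, counted from the separated molecules, that is 4.3 kcal/mol higher, in electronic energy in the gas phase.

One level remains, and for this saddle point it yields a 19.1 kcal/mol barrier above the separated molecules, in electronic energy at PBE0-D3(BJ)/def2-TZVP//B3LYP-D3(BJ)/def2-SVP in the gas phase. The step itself comes out with a reaction energy of -17.9 kcal/mol between the separate, relaxed molecules of the two sides, in electronic energy at PBE0-D3(BJ)/def2-TZVP//B3LYP-D3(BJ)/def2-SVP in the gas phase. With B3LYP-D3(BJ)/def2-SVP as the reference, PBE0-D3(BJ)/def2-TZVP//B3LYP-D3(BJ)/def2-SVP gives a barrier, counted from the separated molecules, that is 4.1 kcal/mol higher, in electronic energy in the gas phase.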